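Student: How close can somebody come to the transition state of this ring closure with nothing but the drawn structures to go on?

The forecaster could see the two drawn reactants, the drawn product, the list of bonds that change, and the method and medium that would be used. It could see no energy, no length and no bond order. Here is what stood before it. Partner A is `[CH2-:7][N+:5]#[C:4]C`, which bears C4, N5 and C7, and partner B is `[CH:3]#[C:2]B(OC)OC`, which bears C2 and C3. In partner A a methyl group sits on C4, then comes N5 with a formal positive charge, and the chain ends in the methylene carbon C7 with a formal negative charge. In partner B the alkyne carbon C2 carries a boron atom with two methoxy groups, and C3 carries only a hydrogen. The product is `COB(OC)[C:2]1=[CH:3][C:4](C)=[N:5][CH2:7]1`, a ring of five atoms. To get there C4-C3 forms and C7-C2 forms.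

From that, the forecaster reasoned along these lines. It thought that partner A would be a very reactive three-atom unit whose filled orbital should be concentrated on C7, but that last point is probably mistaken, as in such a nitrile ylide the highest filled orbital is usually largest on the nitrile carbon, here C4. The forecaster argued that the empty orbital on boron should pull down the acceptor orbital of the alkyne, so that the two partners would be well matched. A small barrier was therefore expected. On the geometry, the forecaster assumed from its picture of partner A that C7 would be the attacking end, and it mistook C2 for the alkyne carbon most open to attack, when the boron in fact makes the far carbon, C3, the more electrophilic one. It expected C7-C2 to be the closer contact at the saddle point, and it expected C4-C3 to be the more distant one. Finally, the forecaster reasoned that a small barrier and a strong release of energy should go with a transition state that would still look like the reactants.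

Now to the computed saddle point, whose reacting atoms form a ring of five atoms. Take the bond at the methyl-bearing carbon to begin with. The optimised structure has C4-C3 measuring 2.33 Å at the transition state. On this distance, the forecast of 2.55 Å for C4-C3 came out 0.22 Å too long. The other contact runs from the methylene carbon to the boron-bearing carbon, and the same structure has C7-C2 measuring 2.78 Å. The forecast of 2.25 Å for C7-C2 came out 0.53 Å too short. Set side by side, C4-C3 at the transition state, 2.33 Å, is shorter than C7-C2, 2.78 Å.

Next comes the question of how much bonding these contacts already hold. A word on terms: by bond order is meant the Wiberg bond order in the IAO basis, by charge the IAO charge, at B3LYP-D3(BJ)/def2-SVP. For the pair of contacts, the bond order of C7-C2 at the transition state, 0.12, is smaller than that of C4-C3, 0.23. Counted as progress, on average the two forming bonds stand at 16% of their change in bond order at the transition state. As to where the saddle point lies along the path, the blind forecast that the transition state would be early holds: this is an early transition state.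

The partners' frontier orbitals can be looked at too. In the calculation, the gap from the HOMO of partner A to the LUMO of partner B at B3LYP-D3(BJ)/def2-SVP, 4.9 eV, is smaller than the gap from the HOMO of partner B to the LUMO of partner A at B3LYP-D3(BJ)/def2-SVP, 7.6 eV. The flow of charge at the saddle point is this: partner A has given up 0.19 e of charge at the transition state.

What remains is the height of the climb. A convention comes ahead of it: energies are given in electronic energy at ωB97M-V/def2-TZVP//B3LYP-D3(BJ)/def2-SVP in the gas phase, unless something else is named, and a barrier is counted from the complex of the two partners. The calculation finds a barrier of 6.3 kcal/mol in electronic energy above the complex of the two partners at ωB97M-V/def2-TZVP//B3LYP-D3(BJ)/def2-SVP in the gas phase. For that quantity, the blind forecast of 9.0 kcal/mol for the barrier in electronic energy above the complex of the two partners at ωB97M-V/def2-TZVP//B3LYP-D3(BJ)/def2-SVP in the gas phase came out 2.7 kcal/mol too high.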